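Notes on one step. The forecaster could see the structures, the bonds that change, the level of theory, the medium and the question asked; it could see no number from the calculation.

The step as drawn: `COC(OC)[C:9]1=[C:7](C#N)[C@@H:2]2O[C@H:8]1[CH:1]=[CH:6]2>>COC(OC)[c:9]1[c:7](C#N)[cH:2]o[cH:8]1.[CH:6]#[CH:1]`. As drawn, from left to right, this step is a retro-Diels-Alder loss of an alkyne from a 7-oxanorbornadiene to a furan.

Reading the left side: C2 and C8 are the two bridgeheads, and one oxygen joins them. C2 is bonded to C7 and C6, and C8 is bonded to C9 and C1. C7 and C9 share a double bond, with a cyano group on C7 and a dimethoxymethyl group on C9. C1 and C6 share a further double bond and make up the two-carbon bridge. C2, C7, C9, C8 and the oxygen form a five-membered ring, and that ring is the furan on the right. Two bonds break, C2-C6 and C8-C1, and C1 leaves with C6 as the alkyne. Both substituents stay on their carbons.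

The forecaster reasoned that C2-C6 and C8-C1 would break in one concerted event. It argued that forming the furan would pay for the step, and it reasoned that the cost would lie in turning the C1-C6 double bond into a triple bond and in stretching two single bonds to rupture. It judged that gain and cost would roughly balance, so it concluded that the transition state would be central. The forecaster inferred a single figure for the barrier from that weighing. It thought the two substituents would sit symmetrically with respect to the breaking bonds, so it expected the two lengths to be nearly equal. It reasoned that C2-C6 should be a shade longer, because C2 would give up its bond more readily beside the cyano group.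

Now the calculation, geometry to begin with. The optimised structure starts with C2-C6 measuring 1.55 Å at the reactant end of the path and C8-C1 measuring 1.55 Å. The computed saddle point has C2-C6 measuring 2.12 Å at the transition state. The forecast of 2.22 Å for C2-C6 was 0.10 Å too long, which counts as a hit. Its partner comes out as C8-C1 measuring 2.19 Å. The forecast of 2.20 Å for C8-C1 was 0.01 Å too long, which counts as a hit. C8-C1 at the transition state, 2.19 Å, is longer than C2-C6, 2.12 Å. The blind forecast that C2-C6 would be the longer of the two does not hold.

Next, the energetics. Barriers are counted from the reactant at its lowest located minimum; unless something else is named they are given in free energy (low modes after Grimme, 1 M), in the gas phase, at ωB97X-D/def2-TZVP//B3LYP-D3(BJ)/def2-SVP. For the overall step the calculation gives a reaction energy of 5.0 kcal/mol in free energy (low modes after Grimme, 1 M) between the separate, relaxed molecules of the two sides at ωB97X-D/def2-TZVP//B3LYP-D3(BJ)/def2-SVP in the gas phase. The climb comes out as a 40.9 kcal/mol barrier in free energy (low modes after Grimme, 1 M) above the reactant at its lowest located minimum at ωB97X-D/def2-TZVP//B3LYP-D3(BJ)/def2-SVP in the gas phase. The blind forecast of 33.0 kcal/mol for the barrier in free energy (low modes after Grimme, 1 M) above the reactant at its lowest located minimum at ωB97X-D/def2-TZVP//B3LYP-D3(BJ)/def2-SVP in the gas phase was 7.9 kcal/mol too low.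

What remains is the electronic side of the saddle point. The bond orders are of Wiberg's kind, in the IAO basis and the charges are IAO charges, at B3LYP-D3(BJ)/def2-SVP. Bridgehead C2 appears as C2 with a charge of 0.09 e at the reactant end of the path, and then as C2 with a charge of 0.07 e at the transition state. On the bridge, the calculation has C6 with a charge of -0.15 e at the reactant end of the path, and then C6 with a charge of -0.21 e at the transition state.

Now the bonds themselves. The bond order of C2-C6 at the transition state, 0.41, and that of C8-C1, 0.37, are about the same. Around the furan ring the computed structure has a bond order of 1.24 for C2-C7 at the transition state, a bond order of 1.42 for C7-C9 and a bond order of 1.31 for C9-C8. The departing fragment shows a bond order of 2.49 for C1-C6.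

How far have the two breaking bonds come? C2-C6 has covered 58% of the way to its product bond order, and C8-C1 has covered 62% of the way to its product bond order. The two breaking bonds have made 60% of their change in bond order on average. The blind forecast that the transition state would be central does not hold: this is a late transition state.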